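`CC(C)([N+](=O)[O-])[C:1]#[CH:8].C[S:6][OH:7]>>CC(C)([N+](=O)[O-])/[CH:1]=[CH:8]/[S@@:6](C)=[O:7]`

`CCC(=O)C(C)(C)[C:1]#[CH:8].C[S:6][OH:7]>>CCC(=O)C(C)(C)/[CH:1]=[CH:8]/[S@:6](C)=[O:7]`

One class holds both reactions shown: taken from left to right as drawn, either one is a syn addition of a sulfenic acid to an alkyne over five centres, giving the vinyl sulfoxide.

The single change between the two structures is one group: the nitro member carries a nitro group at the position where the propanoyl member carries a propanoyl group. On the left-hand side of each reaction stand two molecules, a terminal alkyne and the sulfenic acid. The triple bond of the alkyne joins C1 and C8. In the acid, S6 is bonded to O7, and O7 is bonded to H7. On the right-hand side stands one molecule, the vinyl sulfoxide. The nitro member and the propanoyl member have the same bond changes. The right-hand side has two new bonds, C1-H7 and C8-S6, and O7-H7 is gone. C1-C8 is a triple bond on the left-hand side and a double bond on the right-hand side. The sulfur-oxygen bond is drawn single on the left-hand side and double on the right-hand side. The changed group stands on none of the named atoms. It is bonded through its nitrogen in the nitro member and through its carbonyl carbon in the propanoyl member to a carbon that bears two methyl groups and is itself bonded to C1. On both sides of each reaction, that one carbon lies between the group and C1.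

Neither kind of energy has structures of its own: structures and harmonic frequencies are those of B3LYP-D3(BJ)/def2-SVP; which member has the lower, that is the more negative, reaction energy is said only for differences above 1.0 kcal/mol; right-hand side less left-hand side, taken between the separate, relaxed molecules of the two sides: that is either member's reaction energy; the level B3LYP-D3(BJ)/def2-SVP and the gas phase are common to the four reaction energies; zero-point correction means adding, for each molecule, the energy that its harmonic vibrations keep at absolute zero. The nitro member's reaction energy in electronic energy amounts to -28.5 kcal/mol, the propanoyl member's to -25.5 kcal/mol, so that the nitro member lies 3.0 kcal/mol lower. The reaction energies in the zero-point-corrected energy are -25.7 kcal/mol (the nitro member) and -22.6 kcal/mol (the propanoyl member): the nitro member is lower in reaction energy by 3.1 kcal/mol. The difference, the propanoyl member's reaction energy less the nitro member's, is what a formal exchange would cost or give: the propanoyl member's reaction forwards together with the nitro member's backwards. As the kind of energy changes, the nitro member's reaction energy shifts by +2.8 kcal/mol, the propanoyl member's by +2.9 kcal/mol; the difference reads +3.0 kcal/mol in electronic energy and +3.1 kcal/mol in the zero-point-corrected energy and so changes by 0.1 kcal/mol. In this class, where 279 pairs of 200 reactions are counted, this change of the kind of energy shifts a reaction energy by 2.9 kcal/mol and the difference within a pair by 0.1 kcal/mol, median sizes; in eight pairs out of ten the difference changes by at most 0.2 kcal/mol; 191 pairs can be ranked in electronic energy, and in the zero-point-corrected energy the ranking is unchanged in 188, reversed in none and lost, as too close, in 3; this pair was itself counted for the class. Given a further pair from this class, take the difference as it stands in electronic energy and use that value in the zero-point-corrected energy: eight pairs out of ten stay within 0.2 kcal/mol; the lower member stays the lower in 188 of 191 pairs that can be ranked; for a single reaction energy the median shift is 2.9 kcal/mol: at least twice a difference's 0.1 kcal/mol; the 0.2 kcal/mol reflects how the differences scatter, not how accurate the harmonic treatment is. Carried over unchanged, this pair's difference would be off by 0.1 kcal/mol, within the 0.2 kcal/mol allowed; the ranking is the same both times: the nitro member lies lower in electronic energy and in the zero-point-corrected energy.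

How often such an estimate holds was counted on some computed cases of the class; for further cases it may hold less often.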